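`COC(=O)O[C@@H:5](C)[C:2](=O)[CH:1]=[N+:8]=[N-:9]`

What happens to the barrier of this diazoketone shift when the group on C5 is changed?

Good question, and the answer starts with the drawing. The methoxycarbonyloxy member reacts as `COC(=O)O[C@@H:5](C)[C:2](=O)[CH:1]=[N+:8]=[N-:9]>>COC(=O)O[C@@H:5](C)[CH:1]=[C:2]=O.[N:8]#[N:9]`, and the dioxolanyl member starts from `C[C@@H:5](C1OCCO1)[C:2](=O)[CH:1]=[N+:8]=[N-:9]`. In both, C1 carries the diazo nitrogens, C2 is the carbonyl carbon beside it, and C5 hangs on C2 with a methyl group and the varied group. C5-C1 forms, C5-C2 breaks and C1-N8 breaks, leaving a ketene and dinitrogen. The change sits on C5 itself, an atom that gains one bond and loses another. In the methoxycarbonyloxy member an oxygen is bonded directly to C5. In the dioxolanyl member a ring carbon is bonded to C5, and the ring oxygens are bonded to that carbon.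

Working from these structures alone, the forecaster reasoned that the barrier should depend on how willingly C5 delivers its bonding pair to C1. It reasoned that groups draining C5 would raise the barrier. It expected the carbonate oxygen on C5 to drain that carbon strongly by induction. It expected the oxygens of the dioxolanyl group to drain C5 more weakly from one atom out. The forecaster expected the dioxolanyl member to have the lower barrier. The forecaster reasoned that both migrating carbons are secondary and bear a methyl, so it expected a small gap.

Energies are given in electronic energy at ωB97M-V/def2-TZVP//B3LYP-D3(BJ)/def2-SVP in the gas phase, unless something else is named, and a barrier is counted from the reactant at its lowest located minimum. The blind forecast that the 1,3-dioxolan-2-yl member would have the lower barrier holds: the barrier in electronic energy above the reactant at its lowest located minimum at ωB97M-V/def2-TZVP//B3LYP-D3(BJ)/def2-SVP in the gas phase for the methoxycarbonyloxy member, 36.2 kcal/mol, is higher than that for the 1,3-dioxolan-2-yl member, 31.6 kcal/mol. As for the size, the blind forecast of 1.5 kcal/mol for the gap by which the 1,3-dioxolan-2-yl member would lie below the other, both barriers taken in electronic energy above the reactant at its lowest located minimum at ωB97M-V/def2-TZVP//B3LYP-D3(BJ)/def2-SVP in the gas phase, came out 3.1 kcal/mol too small. Going from one member to the other, the barrier in electronic energy above the reactant at its lowest located minimum at ωB97M-V/def2-TZVP//B3LYP-D3(BJ)/def2-SVP in the gas phase of the methoxycarbonyloxy member lies 4.6 kcal/mol above that of the 1,3-dioxolan-2-yl member.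

Now look at each transition state, one bond at a time. The charges are IAO charges and the bond orders are of Wiberg's kind, in the IAO basis, at B3LYP-D3(BJ)/def2-SVP. The group sits on C5, and the bond to ask about next is C5-C2, the one that breaks. C5-C2 at the transition state of the 1,3-dioxolan-2-yl member, 1.60 Å, is shorter than that bond at the transition state of the methoxycarbonyloxy member, 1.64 Å. Its partner at C5 is C5-C1, the bond that forms. C5-C1 at the transition state of the 1,3-dioxolan-2-yl member, 2.23 Å, is longer than C5-C2, 1.60 Å, and C5-C2 at the transition state of the methoxycarbonyloxy member, 1.64 Å, is shorter than C5-C1, 2.23 Å. The two members are about the same in the C5-C1 distance, the charge on C1 and the charge on N8, all at the transition state. Two reacting carbons remain for the charges. The charge on C5 at the transition state of the methoxycarbonyloxy member, 0.09 e, is more positive than that at the transition state of the 1,3-dioxolan-2-yl member, -0.12 e, and the charge on C2 at the transition state of the 1,3-dioxolan-2-yl member, 0.33 e, is more positive than that at the transition state of the methoxycarbonyloxy member, 0.30 e.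

The third bond is C1-N8, the one that lets the nitrogen go. C1-N8 at the transition state of the methoxycarbonyloxy member, 2.10 Å, is shorter than that bond at the transition state of the 1,3-dioxolan-2-yl member, 2.18 Å. How do the bonds stand against one another within each member? At the transition state of the 1,3-dioxolan-2-yl member, C5-C1 is less advanced than C1-N8, and C1-N8 is further along than C5-C2 at the transition state of the 1,3-dioxolan-2-yl member. Turning to the methoxycarbonyloxy member, C1-N8 is further along than C5-C1 at the transition state of the methoxycarbonyloxy member, and at the transition state of the methoxycarbonyloxy member, C5-C2 is less advanced than C1-N8. The transition state is early in both members.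

Where does the step end? The reaction energy in electronic energy between the separate, relaxed molecules of the two sides at ωB97M-V/def2-TZVP//B3LYP-D3(BJ)/def2-SVP in the gas phase for the 1,3-dioxolan-2-yl member, -35.0 kcal/mol, and that for the methoxycarbonyloxy member, -34.9 kcal/mol, are about the same. The method that supplied the geometries has its own pair of barriers: the barrier in electronic energy above the reactant at its lowest located minimum at B3LYP-D3(BJ)/def2-SVP in the gas phase for the methoxycarbonyloxy member, 44.7 kcal/mol, is higher than that for the 1,3-dioxolan-2-yl member, 43.2 kcal/mol.

Does the C1-N8 distance at the transition state go along with the barrier?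

In this pair the lower barrier in electronic energy above the reactant at its lowest located minimum at ωB97M-V/def2-TZVP//B3LYP-D3(BJ)/def2-SVP in the gas phase goes with the longer C1-N8 distance at the transition state.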